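The question is how the ring of the product is built from its two reactants, and how high the barrier on that path stands.

At the reactant end of the path stand `[N-]=[N+]=O` and `CC#Cc1ccc(C)cc1`, two molecules with no bond between them. The reaction as drawn is `[N-:8]=[N+:6]=[O:7].Cc1ccc([C:9]#[C:5]C)cc1>>Cc1ccc(-[c:9]2[o:7][n:6][n:8][c:5]2C)cc1`. The step drawn here, read from left to right, is a 1,3-dipolar cycloaddition of nitrous oxide to an alkyne.

In the labelled nitrous oxide the chain runs N8, N6, O7: N8 carries the formal negative charge, N6 carries the formal positive charge, and O7 is the other terminal atom. In the alkyne, C9 and C5 are joined by the triple bond; C9 carries the benzene ring with its methyl group, and C5 carries a methyl group of its own. The product is a five-membered ring bearing those same two groups. Read around that ring, the atoms run C9, O7, N6, N8, C5 and back to C9. Two bonds form, O7-C9 and N8-C5, so O7 ends up on the carbon bearing the benzene ring and N8 on the carbon bearing the methyl group. C9-C5, a triple bond in the alkyne, is a ring bond in the product.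

Two conventions apply to the numbers that come next. The setting, unless another is named: electronic energy, B3LYP-D3(BJ)/def2-SVP, the gas phase; a barrier is measured from the complex of the two partners. Bond orders are Wiberg bond orders in the IAO basis.

The atoms to watch are O7 and C9, and N8 and C5. In the calculation, 3% of the way along the stretch of the path in which the bonds change the electronic energy at B3LYP-D3(BJ)/def2-SVP in the gas phase lies 20.0 kcal/mol above the complex of the two partners; O7-C9 measures 2.45 Å (bond order 0.06), N8-C5 measures 2.36 Å (0.08).

Where does the transition state lie? 30% of the stretch of the path in which the bonds change lies before the transition state.

How high is the barrier to it? The calculation gives a 28.5 kcal/mol barrier in electronic energy above the complex of the two partners at B3LYP-D3(BJ)/def2-SVP in the gas phase. Beside it stands a 32.6 kcal/mol barrier in electronic energy above the complex of the two partners at ωB97M-V/def2-TZVP//B3LYP-D3(BJ)/def2-SVP in the gas phase.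

Does the transition state count as early or late? Early or late is judged here by the bond orders: on average the two forming bonds have come 26% of their way at the transition state (early under 40%, late over 60%), which makes it early; the place on the way, in per cent of the stretch, is a second measure. Along the path the bonds change in one stage.

Beyond the transition state, the atoms to look at are once more O7 and C9, and N8 and C5. Next, in the calculation, 75% of the way along the stretch of the path in which the bonds change the electronic energy at B3LYP-D3(BJ)/def2-SVP in the gas phase lies 3.9 kcal/mol below the complex of the two partners; O7-C9 measures 1.76 Å (bond order 0.77), N8-C5 measures 1.49 Å (1.05). The path goes on beyond the point at 75% of that stretch: the energy there is still 36.3 kcal/mol above the minimum at the product end of the path. The step has a reaction energy in electronic energy between the minima at the two ends of the path at B3LYP-D3(BJ)/def2-SVP in the gas phase that comes to -40.2 kcal/mol.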